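The first thing the forecaster had in front of it is what we now draw on the board: `C[C:4]#[N+:1][CH2-:8].C[Si](C)(C)[C:5]#[CH:9]>>C[Si](C)(C)[C:5]1=[CH:9][C:4](C)=[N:1][CH2:8]1`. As drawn, from left to right, this step is a 1,3-dipolar cycloaddition of a nitrile ylide to an alkyne. Partner A is `[CH2-:8][N+:1]#[C:4]C`, which bears N1, C4 and C8, and partner B is `[CH:9]#[C:5][Si](C)(C)C`, which bears C5 and C9. Reading the drawing from left to right, we see that two new carbon-carbon bonds, C4-C9 and C8-C5, have to form, and that C9-C5 and C4-N1 each drop to a double bond. The product is a five-membered ring with a methyl group on C4 and the trimethylsilyl group on C5.

Let us follow the forecaster through this drawing. The forecaster pictured a linear dipole with its negative charge gathered on the methylene carbon C8 and its electrophilic end at C4, a polarity that is probably mistaken, as the nitrile carbon is usually the nucleophilic end of a simple nitrile ylide. It reasoned from its picture that C8 would donate into the empty orbital of the alkyne. It thought the trimethylsilyl group on C5 would make that carbon the site of attack, in the mistaken belief that negative character on C9 should be stabilised by the silicon, which in fact stabilises negative charge chiefly on the carbon that bears it. The forecaster expected C8-C5 to run well ahead at the transition state, and it expected C4-C9 to lag. It argued that bending a linear dipole and a linear alkyne would cost some distortion, but it judged the nitrile ylide reactive enough to keep the barrier in check. The forecaster reasoned that long bonds and partners only beginning to bend would mean an early transition state.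

Now we set the forecast aside and turn to the calculation, beginning with the overall look of the reaction coordinate. The path has a single stage. What does the saddle point look like? The optimised structure has C4-C9 measuring 2.36 Å at the transition state. The forecast of 2.75 Å for C4-C9 came out 0.39 Å too long. Across the board from that contact, the same structure has C8-C5 measuring 2.69 Å. The forecast of 2.25 Å for C8-C5 came out 0.44 Å too short. We write the finished ring beside these contacts, with C4-C9 measuring 1.48 Å at the product end of the path and C8-C5 measuring 1.51 Å.

How far have the bonds come? We need a measure for that question, and here it is: bond orders are Wiberg bond orders in the IAO basis and charges are IAO charges, at B3LYP-D3(BJ)/def2-SVP. The saddle point carries a bond order of 0.23 for C4-C9 at the transition state and a bond order of 0.17 for C8-C5. Inside the partners we read a bond order of 2.66 for C9-C5 and a bond order of 1.48 for C8-N1. C4-C9 has covered 20% of the way to its product bond order, and C8-C5 has covered 17% of the way to its product bond order. The two forming bonds have made 18% of their change in bond order on average, and the step has a synchronicity of 0.90 at the transition state. The blind forecast that the transition state would be early holds: the transition state is early.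

What about the frontier orbitals? Partner A comes with the HOMO of partner A at -5.3 eV at B3LYP-D3(BJ)/def2-SVP and the LUMO of partner A at -0.1 eV at B3LYP-D3(BJ)/def2-SVP. Partner B comes with the HOMO of partner B at -7.5 eV at B3LYP-D3(BJ)/def2-SVP and the LUMO of partner B at 0.5 eV at B3LYP-D3(BJ)/def2-SVP. Setting the two pairs against each other on the board, the gap from the HOMO of partner B to the LUMO of partner A at B3LYP-D3(BJ)/def2-SVP, 7.3 eV, is larger than the gap from the HOMO of partner A to the LUMO of partner B at B3LYP-D3(BJ)/def2-SVP, 5.8 eV. Partner A has given up 0.13 e of charge at the transition state, and partner B has taken up 0.13 e of charge at the transition state.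

That leaves the energies, so we fix the ground rules before writing any of them down: unless something else is named, barriers are counted from the complex of the two partners and given in electronic energy, in the gas phase, at PBE0-D3(BJ)/def2-TZVP//B3LYP-D3(BJ)/def2-SVP. What do the two partners pay to reach the saddle point? The electronic distortion energy of partner B at B3LYP-D3(BJ)/def2-SVP in the gas phase, 5.4 kcal/mol, is smaller than that of partner A, 7.9 kcal/mol. Against those costs stands an electronic interaction energy of -10.3 kcal/mol between the two distorted partners at the transition state at B3LYP-D3(BJ)/def2-SVP in the gas phase. Where does the path end? The whole step comes with a reaction energy of -91.6 kcal/mol between the minima at the two ends of the path, in electronic energy at PBE0-D3(BJ)/def2-TZVP//B3LYP-D3(BJ)/def2-SVP in the gas phase. And how high is the climb from the complex? Keeping the structures of the saddle point and of the minima on both sides as B3LYP-D3(BJ)/def2-SVP gave them, the barrier in electronic energy above the complex of the two partners in the gas phase is 6.9 kcal/mol at B3LYP-D3(BJ)/def2-SVP, 7.5 kcal/mol at B3LYP-D3(BJ)/def2-TZVP, 7.7 kcal/mol at M06-2X/6-31G(d), 8.8 kcal/mol at ωB97X-D/def2-SVP and 6.1 kcal/mol at PBE0-D3(BJ)/def2-TZVP. The blind forecast of 10.0 kcal/mol for the barrier in electronic energy above the complex of the two partners at PBE0-D3(BJ)/def2-TZVP//B3LYP-D3(BJ)/def2-SVP in the gas phase came out 3.9 kcal/mol too high.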